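The cyanomethyl member: `C[C:7](=O)[O:8]/[CH:1]=[C:6](/CC#N)[C:5](C)=[O:3]>>C[C:7](=O)[O:3]/[C:5](C)=[C:6](/CC#N)[CH:1]=[O:8]`. The 4-pyridyl member: `C[C:7](=O)[O:8]/[CH:1]=[C:6](/c1ccncc1)[C:5](C)=[O:3]>>C[C:7](=O)[O:3]/[C:5](C)=[C:6](/c1ccncc1)[CH:1]=[O:8]`. As drawn, from left to right, either reaction is a 1,5-shift of an acyl group between the two oxygens of an enol ester of a 1,3-dicarbonyl compound.

One thing differs between the two structures: the group on C6. In the cyanomethyl member it is a methylene carbon bearing a cyano group; in the 4-pyridyl member it is a six-membered ring with one nitrogen, bonded to C6 through the ring carbon opposite that nitrogen. Everything else in the drawings is shared.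

Each reactant has C1, with one hydrogen, double-bonded to C6. C1 also carries O8, and O8 carries an acetyl group whose carbonyl carbon is C7. C6 is further bonded to C5, a ketone carbon with a methyl group and the doubly bonded O3.

O3-C7 forms and O8-C7 breaks, so the acetyl group ends up on O3. In the same step, C1-O8 and C5-C6 each rise to a double bond, while O3-C5 and C6-C1 each drop to a single bond.

C6 is the middle carbon of the chain running from O3 through C5, C6 and C1 to O8. It is bonded to neither oxygen and to neither end of the bond pair at C7. It keeps its three neighbours, and its bond to the varied group stays as drawn.

In each product, C5 holds the methyl group and O3, and it is double-bonded to C6. C1 is now an aldehyde carbon on C6.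

Gaps of 1.0 kcal/mol or less are left uncalled; each structure is the one optimised in the gas phase, with the solvent model added by a single-point calculation; the numbers compared are electronic energies at B3LYP-D3(BJ)/def2-SVP; the zero of both barriers is the reactant at its lowest located minimum. In the gas phase one finds a barrier of 18.0 kcal/mol for the cyanomethyl member and of 15.6 kcal/mol for the 4-pyridyl member; the gap is 2.4 kcal/mol, and the lower barrier is the 4-pyridyl member's. In a conductor-like polarizable continuum model of acetonitrile the calculation gives 18.0 kcal/mol for the cyanomethyl member and 17.0 kcal/mol for the 4-pyridyl member; at 1.0 kcal/mol apart the two are too close to call. From the gas phase to the conductor-like model of acetonitrile the cyanomethyl member's barrier moves by 0.0 kcal/mol and the 4-pyridyl member's by +1.4 kcal/mol; the gap, the 4-pyridyl member's barrier less the cyanomethyl member's, goes from -2.4 kcal/mol to -1.0 kcal/mol: a move of 1.4 kcal/mol. With 311 pairs of 235 reactions of this class counted, the median size of a barrier's move is 0.5 kcal/mol, that of a gap's move 0.3 kcal/mol; 0.8 kcal/mol or less is the move of eight gaps in ten; among the 175 pairs with a called gap in the gas phase the order is the same in the conductor-like model of acetonitrile for 149, the other way round for none and too close to call for 26; this pair is among those counted. Turning to a further pair of the class, the estimate of the gap in the conductor-like model of acetonitrile is the gap in the gas phase, to within 0.8 kcal/mol in eight cases of ten; the barriers themselves move somewhat further: 0.5 kcal/mol in the median against 0.3 kcal/mol, less than twice as far; the 0.8 kcal/mol comes from the spread of the gaps' moves and says nothing of the error of the continuum model. This pair's own move of the gap, 1.4 kcal/mol, lies beyond the 0.8 kcal/mol that covers eight cases of ten; the order of the two is called in the gas phase and too close to call in the conductor-like model of acetonitrile.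

How often such an estimate holds was counted on some computed cases of the class; for further cases it may hold less often.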